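`N=[C:2]=[CH:7]C1OC1O.[H][H]`

Bonds to make: C7-Ha forms and C2-Hb forms. Bond to give up: Ha-Hb breaks. I start from that list and check it against the drawing.

The two molecules are `N=[C:2]=[CH:7]C1OC1O` and `[H][H]`. C2 stands between the nitrogen and C7, with a double bond drawn on each side. C7 carries one hydrogen and the three-membered ring with its oxygen and its hydroxyl group. The product is `[H]/N=[CH:2]/[CH2:7]C1OC1O`. There C2 holds Hb and keeps its double bond to nitrogen. C7 holds Ha. Between them, C7-C2 drops to a single bond. The small oxygen ring is drawn the same on both sides, so I leave it alone.

Now the shape. Ha goes to C7, Hb goes to C2, and Ha and Hb begin joined to each other. At the saddle point the reacting atoms C7, C2, Hb and Ha form a ring of four atoms. I commit to that: one step, dihydrogen added across C7-C2.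

What is open? How high is the barrier for this step? And how does that number differ when the energy is taken again at other levels on the same set of optimised structures?

I need a convention for every energy I quote: barriers are counted from the separated molecules; unless something else is named they are given in electronic energy, in the gas phase, at B3LYP-D3(BJ)/def2-SVP. For the saddle point itself the calculation finds a barrier of 53.7 kcal/mol in electronic energy above the separated molecules at B3LYP-D3(BJ)/def2-SVP in the gas phase.

Next I take the level with the closest name, the same one with the dispersion term left off. It gives a barrier of 55.2 kcal/mol in electronic energy above the separated molecules at B3LYP/def2-SVP//B3LYP-D3(BJ)/def2-SVP in the gas phase. As for the shift, in electronic energy in the gas phase, the change from B3LYP-D3(BJ)/def2-SVP to B3LYP/def2-SVP//B3LYP-D3(BJ)/def2-SVP raises the barrier, counted from the separated molecules, by 1.6 kcal/mol.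

Then I turn to the two levels with the other basis set. One of them yields a barrier of 57.9 kcal/mol in electronic energy above the separated molecules at M06-2X/def2-TZVP//B3LYP-D3(BJ)/def2-SVP in the gas phase. Against the geometry's own level, in electronic energy in the gas phase, the change from B3LYP-D3(BJ)/def2-SVP to M06-2X/def2-TZVP//B3LYP-D3(BJ)/def2-SVP raises the barrier, counted from the separated molecules, by 4.2 kcal/mol.

One level remains. Here the computed value is a barrier of 56.8 kcal/mol in electronic energy above the separated molecules at ωB97M-V/def2-TZVP//B3LYP-D3(BJ)/def2-SVP in the gas phase. For its shift, in electronic energy in the gas phase, the change from B3LYP-D3(BJ)/def2-SVP to ωB97M-V/def2-TZVP//B3LYP-D3(BJ)/def2-SVP raises the barrier, counted from the separated molecules, by 3.1 kcal/mol.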